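`CC(=O)/[CH:3]=[CH:6]/COC/[CH:8]=[CH:9]/[CH:5]=[CH2:7]`

Two carbon-carbon bonds have to be made here: C7-C3 forms and C8-C6 forms. Nothing is broken outright. Around them, C7-C5 drops to a single bond, C9-C8 drops to a single bond, C3-C6 drops to a single bond, and C5-C9 rises to a double bond.

The starting material is `CC(=O)/[CH:3]=[CH:6]/COC/[CH:8]=[CH:9]/[CH:5]=[CH2:7]`. It holds both reacting parts in one chain. C8, C9, C5 and C7 make up the diene end. C3 and C6 are the alkene carbons next to the acetyl group, which sits on C3. An ether chain of two methylene groups and one oxygen links C6 to C8. The product is `CC(=O)[C@@H:3]1[CH2:7][CH:5]=[CH:9][C@H:8]2COC[C@H:6]21`, a cyclohexene that shares its C8-C6 bond with a five-membered ring holding the oxygen. The acetyl group stays on C3, and C3, C6 and C8 are now stereocentres. In the calculation the saddle point is of the cis kind, with the diene s-cis.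

For anyone planning this ring closure the practical question is the height of the barrier. A quoted barrier always belongs to some level of theory. How much does the number depend on the level chosen for the energy? The saddle point and the two minima were optimised at B3LYP-D3(BJ)/def2-SVP, and every other level is a single point on those structures. A word on conventions comes next: unless something else is named, an energy here is an electronic energy at B3LYP-D3(BJ)/def2-SVP in the gas phase, and a barrier is counted from the reactant at its lowest located minimum.

What does each change of level do to the barrier? Taking the related level without the correction term, set against B3LYP-D3(BJ)/def2-SVP, B3LYP/6-31G(d)//B3LYP-D3(BJ)/def2-SVP raises the barrier, counted from the reactant at its lowest located minimum, by 6.8 kcal/mol, both in electronic energy in the gas phase. For the next one, set against B3LYP-D3(BJ)/def2-SVP, M06-2X/6-311+G(d,p)//B3LYP-D3(BJ)/def2-SVP raises the barrier, counted from the reactant at its lowest located minimum, by 2.5 kcal/mol, both in electronic energy in the gas phase. For the remaining one, set against B3LYP-D3(BJ)/def2-SVP, ωB97X-D/def2-SVP//B3LYP-D3(BJ)/def2-SVP raises the barrier, counted from the reactant at its lowest located minimum, by 3.5 kcal/mol, both in electronic energy in the gas phase.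

How high, then, are the barriers themselves? At the level of the optimisation the ring closure has an 18.7 kcal/mol barrier in electronic energy above the reactant at its lowest located minimum at B3LYP-D3(BJ)/def2-SVP in the gas phase. The single points, in the same order, start with a 25.5 kcal/mol barrier in electronic energy above the reactant at its lowest located minimum at B3LYP/6-31G(d)//B3LYP-D3(BJ)/def2-SVP in the gas phase. Next comes a 21.2 kcal/mol barrier in electronic energy above the reactant at its lowest located minimum at M06-2X/6-311+G(d,p)//B3LYP-D3(BJ)/def2-SVP in the gas phase. The series ends with a 22.2 kcal/mol barrier in electronic energy above the reactant at its lowest located minimum at ωB97X-D/def2-SVP//B3LYP-D3(BJ)/def2-SVP in the gas phase.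

And what does the product side look like? The optimisation level gives a -32.9 kcal/mol reaction energy in electronic energy between the separate, relaxed molecules of the two sides at B3LYP-D3(BJ)/def2-SVP in the gas phase. The related level has a -26.6 kcal/mol reaction energy in electronic energy between the separate, relaxed molecules of the two sides at B3LYP/6-31G(d)//B3LYP-D3(BJ)/def2-SVP in the gas phase. Then there is a -36.3 kcal/mol reaction energy in electronic energy between the separate, relaxed molecules of the two sides at M06-2X/6-311+G(d,p)//B3LYP-D3(BJ)/def2-SVP in the gas phase. The final entry is a -42.0 kcal/mol reaction energy in electronic energy between the separate, relaxed molecules of the two sides at ωB97X-D/def2-SVP//B3LYP-D3(BJ)/def2-SVP in the gas phase.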